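I look at the drawing: `COC(OC)[CH2:8][OH:3].C/[CH:1]=[N:4]/C>>COC(OC)[CH:8]=[O:3].C[CH2:1][NH:4]C`. C8 carries O3, the hydrogen H8 and a dimethoxymethyl group. The partner is the imine `C/[CH:1]=[N:4]/C`, with C1 double-bonded to N4. The second alcohol is `[OH:3][CH2:8]c1ccccc1F`. The imine partner stays, and a 2-fluorophenyl group stands on C8 in place of the dimethoxymethyl group. I commit to the first point: the change sits directly on a reacting atom, C8, which gives up H8.

Now I list the bonds. H8-C8 breaks and H8-C1 forms. O3-H3 breaks and H3-N4 forms. C8-O3 rises to a double bond, and C1-N4 drops to a single bond. That is all the drawing tells me.

The forecaster reasoned that C8 would take on carbonyl character as the hydride left. It reasoned that the ring would share its pi electrons with the forming carbon-oxygen double bond. It thought the two ether oxygens would pull electron density out of C8 and offer no conjugation. It concluded that the 2-fluorophenyl member would have the lower barrier. It guessed a gap of the size that swapping a conjugating aryl group for a saturated withdrawing one would bring.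

Energies enter here, and I fix their terms: energies are given in electronic energy at ωB97M-V/def2-TZVP//B3LYP-D3(BJ)/def2-SVP in the gas phase, unless something else is named, and a barrier is counted from the separated molecules. Which member sits where? The blind forecast that the 2-fluorophenyl member would have the lower barrier holds: the barrier in electronic energy above the separated molecules at ωB97M-V/def2-TZVP//B3LYP-D3(BJ)/def2-SVP in the gas phase for the 2-fluorophenyl member, 26.0 kcal/mol, is lower than that for the dimethoxymethyl member, 29.5 kcal/mol. The size comes next. The blind forecast of 3.0 kcal/mol for the gap by which the 2-fluorophenyl member would lie below the other, both barriers taken in electronic energy above the separated molecules at ωB97M-V/def2-TZVP//B3LYP-D3(BJ)/def2-SVP in the gas phase, came out 0.5 kcal/mol too small, which counts as a hit. From the dimethoxymethyl side, the barrier in electronic energy above the separated molecules at ωB97M-V/def2-TZVP//B3LYP-D3(BJ)/def2-SVP in the gas phase of the dimethoxymethyl member lies 3.5 kcal/mol above that of the 2-fluorophenyl member.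

I move to the transition states and set the frame for bond changes. Bond orders are Wiberg bond orders in the IAO basis, at B3LYP-D3(BJ)/def2-SVP. The transition state is central in both members. I begin at C8, where the group stands, and ask about H8-C8 with H8-C1 beside it. The two members are about the same in the H8-C1 distance, the H3-N4 distance, the H8-C8 distance, the share of its change in bond order that H8-C1 has made and the share of its change in bond order that H8-C8 has made, all at the transition state. The optimised structure has lengths of 1.53 Å for H8-C1 and 1.11 Å for H3-N4 and 1.27 Å for H8-C8 and 1.46 Å for O3-H3 at the transition state of the dimethoxymethyl member. Its partner structure has lengths of 1.55 Å for H8-C1 and 1.13 Å for H3-N4 and 1.26 Å for H8-C8 and 1.40 Å for O3-H3 at the transition state of the 2-fluorophenyl member.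

Now the hydrogen H3, on its way from O3 to N4. The share of its change in bond order that O3-H3 has made at the transition state of the 2-fluorophenyl member, 65%, is smaller than that at the transition state of the dimethoxymethyl member, 71%. The share of its change in bond order that H3-N4 has made at the transition state of the 2-fluorophenyl member, 63%, is smaller than that at the transition state of the dimethoxymethyl member, 71%. I pair these two bonds inside each member. O3-H3 and H3-N4 are about equally far along at the transition state of the dimethoxymethyl member, and O3-H3 and H3-N4 are about equally far along at the transition state of the 2-fluorophenyl member. I set O3-H3 against H8-C8 as well. At the transition state of the dimethoxymethyl member, O3-H3 is further along than H8-C8, and at the transition state of the 2-fluorophenyl member, O3-H3 is further along than H8-C8.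

Where does each step end? The reaction energy in electronic energy between the separate, relaxed molecules of the two sides at ωB97M-V/def2-TZVP//B3LYP-D3(BJ)/def2-SVP in the gas phase for the 2-fluorophenyl member, -4.8 kcal/mol, is lower than that for the dimethoxymethyl member, 2.4 kcal/mol. A second pair of barriers comes next. The barrier in electronic energy above the separated molecules at B3LYP-D3(BJ)/def2-SVP in the gas phase for the dimethoxymethyl member, 18.9 kcal/mol, is higher than that for the 2-fluorophenyl member, 15.6 kcal/mol.

I go back to the hydrogen on O3 and take its distance. O3-H3 at the transition state of the dimethoxymethyl member, 1.46 Å, is longer than that bond at the transition state of the 2-fluorophenyl member, 1.40 Å. Does the O3-H3 distance at the transition state go along with the barrier in this pair?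

In this pair the lower barrier in electronic energy above the separated molecules at ωB97M-V/def2-TZVP//B3LYP-D3(BJ)/def2-SVP in the gas phase goes with the shorter O3-H3 distance at the transition state.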